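`FC(F)[C+]([CH:7]=[CH2:6])[CH:1]=[CH2:8]>>FC(F)C1=[CH:1][CH2:8][CH2:6][CH+:7]1`

`Fc1ccc([C+]([CH:7]=[CH2:6])[CH:1]=[CH2:8])cc1>>Fc1ccc(C2=[CH:1][CH2:8][CH2:6][CH+:7]2)cc1`

As drawn, from left to right, either reaction is a 4 pi electrocyclic ring closure of a pentadienyl cation.

Both reactions start from the same five-carbon frame: a central carbon with a formal positive charge, carrying two vinyl arms. One arm runs from C7 to its methylene end C6, the other from C1 to its methylene end C8. The bond work is the same in both members. C6-C8 forms, joining the two methylene ends. C6-C7 drops to a single bond, and C1-C8 drops to a single bond. No bond breaks outright. The one change between the members is the third group on the central carbon. The difluoromethyl member carries a difluoromethyl group there; the 4-fluorophenyl member carries a benzene ring with fluorine opposite the point of attachment. The central carbon that holds either group forms no new bond to another atom in the ring closure. It is bonded directly to C1 and C7, and it stands two bonds away from C6 and C8. Each product is a five-membered ring. In it, the central carbon keeps its group and holds a double bond to C1, C8 and C6 are methylene carbons, and C7 carries the positive charge, next to the carbon with the group.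

The geometries come from B3LYP-D3(BJ)/def2-SVP for both kinds of energy, the harmonic frequencies from the same level; no lower barrier is named where the two lie within 1.0 kcal/mol; every barrier below is computed at B3LYP-D3(BJ)/def2-SVP in the gas phase; for either member a barrier is the height above the reactant at its lowest located minimum; zero-point-corrected means that the zero-point energy of the harmonic vibrations is added to the electronic energy.

In electronic energy one finds a barrier of 6.1 kcal/mol for the difluoromethyl member and of 14.9 kcal/mol for the 4-fluorophenyl member: the two lie 8.8 kcal/mol apart, and the difluoromethyl member has the lower barrier.

In the zero-point-corrected energy, the difluoromethyl member has a barrier of 5.5 kcal/mol and the 4-fluorophenyl member one of 14.2 kcal/mol; between the two lies a gap of 8.7 kcal/mol, the difluoromethyl member being the lower.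

Going from electronic energy to the zero-point-corrected energy, the barrier of the difluoromethyl member moves by -0.6 kcal/mol, that of the 4-fluorophenyl member by -0.7 kcal/mol; the gap between the two, counted as the 4-fluorophenyl member's barrier less the difluoromethyl member's, changes from +8.8 kcal/mol to +8.7 kcal/mol, by 0.1 kcal/mol.

With 72 pairs of 38 reactions of this class counted, a gap moves by 0.1 kcal/mol in the median where a barrier moves by 0.7 kcal/mol (sizes alone), and by 0.2 kcal/mol or less in eight pairs of ten; of the 61 pairs with a called gap in electronic energy the order is the same in the zero-point-corrected energy for 61, the other way round for none and too close to call for none; this pair is among those counted.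

If a further pair of this class is in question, the gap in the zero-point-corrected energy is estimated as the gap in electronic energy, plus or minus 0.2 kcal/mol in eight cases of ten; a single barrier is another matter: its median move, 0.7 kcal/mol, is at least twice the gap's, 0.1 kcal/mol; how true the harmonic treatment is lies outside these numbers.

Here the gap moves by 0.1 kcal/mol, which is within the allowance of 0.2 kcal/mol; the pair's order holds: the difluoromethyl member has the lower barrier in electronic energy and in the zero-point-corrected energy.

How often such an estimate holds was counted on some computed cases of the class; for further cases it may hold less often.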